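In the reactant `COC/[N:9]=[C:3](\C)[N:1](C)[C:7](C)=O`, N1 carries a methyl group and an acetyl group, whose carbonyl carbon is C7. C7 bears a double-bonded oxygen and a methyl group. C3 carries a methyl group and stands between the two nitrogens, with a single bond to N1 and a double bond to N9. N9 carries a methoxymethyl group, bound through its methylene carbon. Neither nitrogen bears a hydrogen. The product is `COC[N:9](/[C:3](C)=[N:1]/C)[C:7](C)=O`.

As drawn, from left to right, this step is a 1,3-shift of an acyl group between the two nitrogens of an amidine.

Which bonds change? C7-N9 forms and C7-N1 breaks: C7 passes from N1 to N9, and its oxygen and methyl group go with it. Between the two nitrogens, N1-C3 rises to a double bond and C3-N9 drops to a single bond.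

What does each nitrogen carry in the product? N9 has three single bonds, to the methylene carbon of the methoxymethyl group, to C3 and to C7. N1 has two neighbours, its methyl carbon and C3.

The level is B3LYP-D3(BJ)/def2-SVP throughout, and the kind of energy is electronic; the zero of every barrier is the reactant at its lowest located minimum; the geometries are those optimised in the gas phase, and a solvent model enters by single-point energies on them. For this step a barrier of 26.9 kcal/mol in the gas phase stands beside one of 25.3 kcal/mol in a conductor-like polarizable continuum model of acetonitrile: a change of -1.6 kcal/mol. Taking the 86 counted steps of the class together, the median shift of the barrier is -2.1 kcal/mol; eight of ten lie between -3.8 kcal/mol and -0.8 kcal/mol; this step is one of the counted; it lies within that span. Should a further step of the class come up, the barrier in the gas phase less 2.1 kcal/mol serves as the estimate of the one in the conductor-like model of acetonitrile; the margin on that is 1.7 kcal/mol, the farthest that the span runs from its median; the margin speaks of the shift alone and leaves open whether the continuum model is right; at 1.7 kcal/mol the margin is over half of the median's 2.1 kcal/mol: the rule says which way the barrier shifts rather than how far. Taking this step as the case, 26.9 kcal/mol less 2.1 kcal/mol is 24.8 kcal/mol; in the conductor-like model of acetonitrile the calculation finds 25.3 kcal/mol, a distance of 0.5 kcal/mol, inside the margin; had nothing been taken off, 1.6 kcal/mol would lie between the two.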